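What is the barrier of the step `C[N+:6](=[CH2:10])[CH-:7]/[C:4](C)=[C:5](/C#N)[CH3:3]>>C[N:6]([CH3:10])/[CH:7]=[C:4](/C)[C:5](C#N)=[CH2:3]`, and which numbers can be quoted under that name?

H3-C10 forms and H3-C3 breaks: the hydrogen H3 leaves the methyl carbon C3 and arrives on the methylene carbon C10. C3 and C10 are linked through the chain of C5, C4, C7 and N6. Along that chain the drawn bonds rearrange. C3-C5 rises to a double bond, and C4-C7 rises to a double bond. C5-C4 drops to a single bond, and N6-C10 drops to a single bond. The formal charges on N6 and C7 of the reactant are gone in the product, where N6 carries two methyl groups. The cyano group stays on C5 and the methyl group stays on C4. The step drawn here, read from left to right, is a [1,6] shift of hydrogen from a methyl group, cis to the dipole on the far carbon of the vinyl group, to the methylene end of a vinyl azomethine ylide, giving an N-methyl-1-aminodiene.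

How high is the saddle point between these two structures? What becomes of that height when zero-point energy, enthalpy and free energy take the place of bare electronic energy? And what do other levels give on the same geometries?

Here the level is ωB97M-V/def2-TZVP//B3LYP-D3(BJ)/def2-SVP in the gas phase, energies are told in electronic energy and a barrier is measured from the minimum at the reactant end of the path, save where something else is named. The transfer of H3 has to cross a 7.6 kcal/mol barrier at ωB97M-V/def2-TZVP//B3LYP-D3(BJ)/def2-SVP in the gas phase, in electronic energy, above the minimum at the reactant end of the path.

The kind of energy comes next. The zero-point correction brings a 5.7 kcal/mol barrier at ωB97M-V/def2-TZVP//B3LYP-D3(BJ)/def2-SVP in the gas phase, in electronic energy with zero-point energy, above the minimum at the reactant end of the path. For enthalpy the calculation finds a 5.0 kcal/mol barrier at ωB97M-V/def2-TZVP//B3LYP-D3(BJ)/def2-SVP in the gas phase, in enthalpy, above the minimum at the reactant end of the path. The free energy of activation is the difference in Gibbs free energy between the transition state and the starting minimum, at a stated temperature and standard state. With that quantity the step has a 6.5 kcal/mol barrier at ωB97M-V/def2-TZVP//B3LYP-D3(BJ)/def2-SVP in the gas phase, in free energy (harmonic, 1 atm), above the minimum at the reactant end of the path. Treating the low modes after Grimme gives a 6.3 kcal/mol barrier at ωB97M-V/def2-TZVP//B3LYP-D3(BJ)/def2-SVP in the gas phase, in free energy (low modes after Grimme, 1 atm), above the minimum at the reactant end of the path. A change of standard state brings a 6.5 kcal/mol barrier at ωB97M-V/def2-TZVP//B3LYP-D3(BJ)/def2-SVP in the gas phase, in free energy (harmonic, 1 M), above the minimum at the reactant end of the path, and with the low modes after Grimme a 6.3 kcal/mol barrier at ωB97M-V/def2-TZVP//B3LYP-D3(BJ)/def2-SVP in the gas phase, in free energy (low modes after Grimme, 1 M), above the minimum at the reactant end of the path. The level of the geometries has its own set of such shifts. The barrier, counted from the minimum at the reactant end of the path, falls by 1.9 kcal/mol when electronic energy with zero-point energy takes the place of electronic energy at B3LYP-D3(BJ)/def2-SVP in the gas phase, and the barrier, counted from the minimum at the reactant end of the path, falls by 1.1 kcal/mol when free energy (harmonic, 1 atm) takes the place of electronic energy at B3LYP-D3(BJ)/def2-SVP in the gas phase.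

The same geometries also carry other levels. On the geometries optimised at B3LYP-D3(BJ)/def2-SVP, the saddle point's and those of the minima on both sides, the barrier in electronic energy above the minimum at the reactant end of the path in the gas phase comes to 4.8 kcal/mol at B3LYP-D3(BJ)/def2-SVP, 7.1 kcal/mol at M06-2X/6-311+G(d,p), 3.2 kcal/mol at PBE0-D3(BJ)/def2-SVP, 5.1 kcal/mol at PBE0-D3(BJ)/def2-TZVP and 7.6 kcal/mol at ωB97M-V/def2-TZVP. Against the level of the geometries, going from B3LYP-D3(BJ)/def2-SVP to M06-2X/6-311+G(d,p)//B3LYP-D3(BJ)/def2-SVP, in electronic energy in the gas phase, raises the barrier, counted from the minimum at the reactant end of the path, by 2.3 kcal/mol. Going from B3LYP-D3(BJ)/def2-SVP to PBE0-D3(BJ)/def2-SVP//B3LYP-D3(BJ)/def2-SVP, in electronic energy in the gas phase, lowers the barrier, counted from the minimum at the reactant end of the path, by 1.6 kcal/mol. Last, going from B3LYP-D3(BJ)/def2-SVP to PBE0-D3(BJ)/def2-TZVP//B3LYP-D3(BJ)/def2-SVP, in electronic energy in the gas phase, moves the barrier, counted from the minimum at the reactant end of the path, by 0.3 kcal/mol: the two values count as about the same.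

Where does the step lead? The path ends at `C=C(C#N)/C(C)=C\N(C)C`. The step has a -15.6 kcal/mol reaction energy at B3LYP-D3(BJ)/def2-SVP in the gas phase, in electronic energy, between the minima at the two ends of the path. The step shows a -19.3 kcal/mol reaction energy at ωB97M-V/def2-TZVP//B3LYP-D3(BJ)/def2-SVP in the gas phase, in electronic energy, between the minima at the two ends of the path.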